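`S(N1CCC[C@H]1C(=O)[OH:5])(=[O:2])(c1[c:9]([NH:3][C:4]([c:1]2ccccc2)=[O:8])[cH:6]c(c(Cl)c1)C)=O`

Both sides of this step hold the same atoms joined the same way: the chlorine and methyl on the aromatic ring, the sulfonyl group on the ring carbon beside C9, and the saturated nitrogen ring with its carboxylic acid group out past the sulfur. Here is the molecule: `S(N1CCC[C@H]1C(=O)[OH:5])(=[O:2])(c1[c:9]([NH:3][C:4]([c:1]2ccccc2)=[O:8])[cH:6]c(c(Cl)c1)C)=O`. The moving part is C4-N3, joining the benzoyl carbonyl carbon to the nitrogen on the aromatic ring. The motion is a turn around the bond from carbon to nitrogen in an N-aryl amide. C9 and H3 trade places: C9 is on the side of O8 in the form it leaves, H3 in the form it reaches. Both geometries and energies were taken from a neural network potential, OrbMol v2.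

The forecaster worked from the kind of step, the drawing and a short note on the start, with no number in hand. It reasoned that the nitrogen lone pair shared into the carbonyl, giving C4-N3 partial double-bond character, and that the turn had to break this sharing. It took the start for the ordinary anti anilide, favoured because the aromatic ring stayed almost coplanar with the amide, the hydrogen on C6 could touch O8 weakly, and H3 could reach the sulfonyl oxygen O2. The end put the aromatic ring on the side of the benzoyl phenyl, where the rings had to twist and crowd each other and the hydrogen bond to O2 weakened, and it judged that form clearly uphill. For the barrier it began from a simple anilide in the gas phase, then trimmed the cost for the electron-poor sulfonyl ring and the benzoyl conjugation, which both loosened amide resonance. Strain on the hydrogen bond to O2 at the saddle pushed the cost back up, and it settled above the simple anilide. It also reasoned that the lost resonance stretched C4-N3 toward a single bond at the saddle.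

Gas-phase electronic energy is meant, measured from the first minimum. The path carries a 13.8 kcal/mol barrier and a return barrier of 7.6 kcal/mol. A single starting conformer stands behind the barrier. The guess of 18.0 kcal/mol for the barrier proved 4.2 kcal/mol too high. The second minimum sits 6.2 kcal/mol above the first, and on the end minus the start the forecaster named 6.0 kcal/mol, which is 0.2 kcal/mol too low.

Now the saddle itself. C4-N3 stands at 1.43 Å in the transition state, against 1.37 Å in the form it leaves and 1.37 Å in the form it reaches. The guess for the axis at the saddle point, 1.44 Å, came out 0.01 Å too long. Does the carbonyl join in? C4-O8 measures 1.21 Å in the transition structure, against 1.22 Å in the form it leaves and 1.22 Å in the form it reaches. And what about the nitrogen? At the transition state the sum of the three bond angles at N3 comes to about 355°; it is 359° in the form it leaves and 360° in the form it reaches.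

For the turn, track O8 against each nitrogen substituent. The torsion angle O8-C4-N3-H3 reads 70° in the transition structure, against about 155° in the form it leaves and about 15° in the form it reaches. At the transition state the dihedral angle O8-C4-N3-C9 comes to -82°; it is about -10° in the form it leaves and about -170° in the form it reaches. At the transition state C9 and H3 straddle the carbonyl plane and lean toward O8.

Look past the amide, at the aromatic ring and the phenyl. C9-N3 turns as well on the way: at the transition state the departure from flat about C9-N3 comes to about 25°; it is about 40° in the form it leaves and about 50° in the form it reaches. A turn about C4-C1 comes with the motion.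

What does H3 hold on to along the way? The contact H3···O2 runs from 2.0 Å through 2.0 Å at the saddle to 3.0 Å. Where does the acid oxygen O5 come in? H3···O5 reads 2.9 Å at the transition state, against 3.5 Å in the form it leaves and 2.0 Å in the form it reaches.

OrbMol v2 approximates ωB97M-V/def2-TZVPD. A last note for the margin concerns N3. Just one of the two paths over the top was calculated.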